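Which groups sit on the reacting atoms? The step as drawn is `CC(C)[C@@H:6](C(=O)N(C)C)[C:9](=O)[N:7]=[N+:8]=[N-:5]>>CC(C)[C@@H:6](C(=O)N(C)C)[N:7]=[C:9]=O.[N:8]#[N:5]`. On the left, C6 carries a hydrogen, an isopropyl group and a dimethylamide group, and it is bonded to the carbonyl carbon C9. C9 in turn carries the azide chain through N7, with N8 and N5 at its far end. On the right, C6 is bonded to N7, and N8 and N5 have left as `[N:8]#[N:5]`. So C6-N7 forms, while C6-C9 and N7-N8 break. C9-N7 rises to a double bond, and N5-N8 to a triple bond. The step drawn here, read from left to right, is a Curtius rearrangement.

What has to be known before any number is trusted? The level of the structures, to begin with. The saddle point and the minima on both sides were optimised at B3LYP-D3(BJ)/def2-SVP in the gas phase, and every other level here is a single point on those structures. What follows is electronic energy at B3LYP-D3(BJ)/def2-SVP in the gas phase wherever nothing else is named, with each barrier counted from the reactant at its lowest located minimum. How high is the barrier, how much does the step release, and how far do both numbers differ from level to level?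

Start with the level of the geometry itself. The calculation finds a 37.6 kcal/mol barrier in electronic energy above the reactant at its lowest located minimum at B3LYP-D3(BJ)/def2-SVP in the gas phase. Beside it stands a reaction energy of -45.6 kcal/mol in electronic energy between the separate, relaxed molecules of the two sides at B3LYP-D3(BJ)/def2-SVP in the gas phase.

Now swap the basis set alone: what does B3LYP-D3(BJ)/def2-TZVP make of these structures? It yields a 32.7 kcal/mol barrier in electronic energy above the reactant at its lowest located minimum at B3LYP-D3(BJ)/def2-TZVP//B3LYP-D3(BJ)/def2-SVP in the gas phase. And the shift? In electronic energy in the gas phase, the change from B3LYP-D3(BJ)/def2-SVP to B3LYP-D3(BJ)/def2-TZVP//B3LYP-D3(BJ)/def2-SVP lowers the barrier, counted from the reactant at its lowest located minimum, by 4.9 kcal/mol. The two sides are then separated by a reaction energy of -50.6 kcal/mol in electronic energy between the separate, relaxed molecules of the two sides at B3LYP-D3(BJ)/def2-TZVP//B3LYP-D3(BJ)/def2-SVP in the gas phase.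

What of a different basis set again, B3LYP-D3(BJ)/6-31G(d)? The step now carries a 33.6 kcal/mol barrier in electronic energy above the reactant at its lowest located minimum at B3LYP-D3(BJ)/6-31G(d)//B3LYP-D3(BJ)/def2-SVP in the gas phase. How large is that shift? In electronic energy in the gas phase, the change from B3LYP-D3(BJ)/def2-SVP to B3LYP-D3(BJ)/6-31G(d)//B3LYP-D3(BJ)/def2-SVP lowers the barrier, counted from the reactant at its lowest located minimum, by 4.1 kcal/mol. For the two sides the calculation has a reaction energy of -46.5 kcal/mol in electronic energy between the separate, relaxed molecules of the two sides at B3LYP-D3(BJ)/6-31G(d)//B3LYP-D3(BJ)/def2-SVP in the gas phase.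

Take the dispersion term away from that level, and the name becomes B3LYP/6-31G(d). Its result is a 33.8 kcal/mol barrier in electronic energy above the reactant at its lowest located minimum at B3LYP/6-31G(d)//B3LYP-D3(BJ)/def2-SVP in the gas phase. Measured from the geometry's own level, in electronic energy in the gas phase, the change from B3LYP-D3(BJ)/def2-SVP to B3LYP/6-31G(d)//B3LYP-D3(BJ)/def2-SVP lowers the barrier, counted from the reactant at its lowest located minimum, by 3.8 kcal/mol. Next to it comes a reaction energy of -49.5 kcal/mol in electronic energy between the separate, relaxed molecules of the two sides at B3LYP/6-31G(d)//B3LYP-D3(BJ)/def2-SVP in the gas phase.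

Does a further name change the answer? With M06-2X/6-31G(d) the step has a 34.5 kcal/mol barrier in electronic energy above the reactant at its lowest located minimum at M06-2X/6-31G(d)//B3LYP-D3(BJ)/def2-SVP in the gas phase. The shift needs stating too: in electronic energy in the gas phase, the change from B3LYP-D3(BJ)/def2-SVP to M06-2X/6-31G(d)//B3LYP-D3(BJ)/def2-SVP lowers the barrier, counted from the reactant at its lowest located minimum, by 3.1 kcal/mol. The two sides stand at a reaction energy of -51.6 kcal/mol in electronic energy between the separate, relaxed molecules of the two sides at M06-2X/6-31G(d)//B3LYP-D3(BJ)/def2-SVP in the gas phase.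

One level remains, PBE0-D3(BJ)/def2-SVP, which keeps the basis set of the geometry. The calculation returns a 42.9 kcal/mol barrier in electronic energy above the reactant at its lowest located minimum at PBE0-D3(BJ)/def2-SVP//B3LYP-D3(BJ)/def2-SVP in the gas phase. Which way does this shift go? In electronic energy in the gas phase, the change from B3LYP-D3(BJ)/def2-SVP to PBE0-D3(BJ)/def2-SVP//B3LYP-D3(BJ)/def2-SVP raises the barrier, counted from the reactant at its lowest located minimum, by 5.3 kcal/mol. Last comes a reaction energy of -41.4 kcal/mol in electronic energy between the separate, relaxed molecules of the two sides at PBE0-D3(BJ)/def2-SVP//B3LYP-D3(BJ)/def2-SVP in the gas phase.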